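In the ester `C[C:1](=[O:8])[O:4][CH2:3][CH2:9]C(F)(F)C(F)(F)F` the carbonyl carbon C1 bears a methyl group, the carbonyl oxygen O8 and the ester oxygen O4. O4 is joined to the methylene carbon C3, and C3 to a second methylene carbon, C9, which bears H9 and a pentafluoroethyl group. The five fluorine atoms stand beyond C9: two on the carbon attached to it and three on the terminal carbon, with none on C9 or C3 themselves. The reaction as drawn is `C[C:1](=[O:8])[O:4][CH2:3][CH2:9]C(F)(F)C(F)(F)F>>C[C:1]([OH:8])=[O:4].FC(F)(F)C(F)(F)[CH:9]=[CH2:3]`. As drawn, from left to right, this step is an ester pyrolysis (syn elimination of an acid from a carboxylic or carbonic ester).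

One neutral molecule gives two neutral molecules, and no atom carries a formal charge on either side. Six atoms take part: H9, O8, C1, O4, C3 and C9. The methyl group on C1 and the pentafluoroethyl group on C9 stay intact as drawn. C3-O4 breaks, H9-C9 breaks, and H9-O8 forms. C9-C3 rises to a double bond, O4-C1 rises to a double bond, and C1-O8 drops to a single bond. At the saddle point the reacting atoms form a ring of six atoms, running H9, O8, C1, O4, C3, C9 around it. What is new in the alkene `FC(F)(F)C(F)(F)[CH:9]=[CH2:3]` is the carbon-carbon double bond, with C3 as a methylene end and C9 bearing one hydrogen and the pentafluoroethyl group. What is new in acetic acid `C[C:1]([OH:8])=[O:4]` is the hydroxyl group, O8 with the former H9, beside O4 as the carbonyl oxygen.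

Electronic energies in the gas phase, barriers from the reactant at its lowest located minimum; both levels on geometries from B3LYP-D3(BJ)/def2-SVP. +0.6 kcal/mol: by so much this step's barrier moves from B3LYP/def2-SVP, 44.5 kcal/mol, to B3LYP-D3(BJ)/def2-SVP, 45.1 kcal/mol. That move has a median of -0.2 kcal/mol in its class (202 steps computed alike) and runs from -1.0 kcal/mol to +0.7 kcal/mol in eight of ten: this step lies inside that span. The class's median move, -0.2 kcal/mol, is small: what counts on a next step of this class computed alike is the allowance: the barrier at B3LYP/def2-SVP with the median added came within 0.9 kcal/mol of the barrier at B3LYP-D3(BJ)/def2-SVP in eight of ten or more of these steps. This step's own sum, 44.3 kcal/mol, misses its barrier at B3LYP-D3(BJ)/def2-SVP by 0.8 kcal/mol: within the allowance; without the median added the miss is 0.6 kcal/mol; this step is itself among the 202 steps counted.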